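A: The forecaster saw the two drawn structures, the list of bonds that change, the level and the medium. It saw no number of the calculation. The reactant is `[H]/N=N/[C:8](=[N:4]\[H])[CH:9](N)[C:6](N)=O`, the product `[H]/N=N/[C:8]([NH:4][C:6](N)=O)=[CH:9]/N`.

B: What do the drawings alone say?

A: In the reactant C6 is the carbonyl carbon of an amide group and is bonded to C9, which also bears an amino group. C9 is bonded to C8, and C8 is doubly bonded to N4. In the product C6 is bonded to N4. So C6-N4 forms and C9-C6 breaks. Between the drawings C9-C8 rises to a double bond and C8-N4 drops to a single bond. The reacting atoms C6, C9, C8 and N4 make a ring of four at the transition state.

B: How did the forecaster reason toward a barrier?

A: The forecaster pictured a bridged arrangement in which C6 would be partly bound to both C9 and N4. It reasoned that a carbonyl carbon should migrate more readily than a plain alkyl carbon, because its pi system could take up density from the breaking bond. It thought that the amino group on C9 would help by pushing density toward the emerging carbon-carbon double bond. The forecaster argued that a neutral shift with no charge and no catalyst would nonetheless be costly.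

B: And the look of the transition state?

A: The forecaster expected a product lying below the reactant, which it thought would pull the transition state toward the reactant side. It reasoned that both partial bonds of a bridged shift should be long and alike, so its guess was a central transition state. It expected the forming bond to be the shorter of the two, because it thought nitrogen would push as a nucleophile.

B: Now the calculation. What is the geometry at the saddle point?

A: The calculation gives 1.61 Å for C6-N4 and 2.05 Å for C9-C6 at the transition state.

B: And how the bonds stand there?

A: A word on definitions: charges are IAO charges and bond orders are Wiberg bond orders in the IAO basis, at B3LYP-D3(BJ)/def2-SVP on the data set's geometries. On the forming bond, C6-N4 has made 64% of its change in bond order at the transition state. On the breaking bond, C9-C6 has made 55% of its change in bond order. As a mean, on average the two forming and breaking bonds stand at 59% of their change in bond order.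

B: Before any energy, whose numbers are these?

A: The RGD1 data set reports no path followed from this saddle point at a DFT level; it assigned the saddle point to this reaction with a trained classifier; the energies, at B3LYP-D3/TZVP, are the set's own, and the bond orders and charges are ours, at B3LYP-D3(BJ)/def2-SVP on the set's geometries. As a convention, what follows is electronic energy at B3LYP-D3/TZVP in the gas phase wherever nothing else is named, with each barrier counted from the reactant as the data set optimised it on its own.

B: How high is the climb?

A: The calculation gives a 63.8 kcal/mol barrier in electronic energy at B3LYP-D3/TZVP in the gas phase (above the reactant as the data set optimised it on its own).

B: And the two sides against each other?

A: The calculation gives a reaction energy of -10.8 kcal/mol in electronic energy at B3LYP-D3/TZVP in the gas phase (between the molecules of the two sides, each as the data set optimised it on its own). For the way back it gives a reverse barrier of 74.6 kcal/mol in electronic energy at B3LYP-D3/TZVP in the gas phase (above the product as the data set optimised it on its own).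

B: Then the verdicts, item by item. The barrier?

A: On the barrier: the blind forecast of 41.0 kcal/mol for the barrier in electronic energy at B3LYP-D3/TZVP in the gas phase (above the reactant as the data set optimised it on its own) was 22.8 kcal/mol too low.

B: The position of the transition state?

A: On its position: the blind forecast that the transition state would be central holds: this is a central transition state.

B: The two lengths?

A: On the forming bond: the blind forecast of 1.85 Å for C6-N4 at the transition state was 0.24 Å too long. On the breaking bond: the forecast of 1.95 Å for C9-C6 was 0.10 Å too short, which counts as a hit.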